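`CCCc1cccc(-[n:2]2[n:6][n:7][c:3](C)[n:5]2)c1`

Notes on this one, read straight off the drawing. On N2 sits an aryl group: a benzene ring joined to N2 through one of its carbons, with a straight propyl chain meta to that carbon. On C3 sits a methyl group. Those are the two substituents of the five-membered ring; N5, N6 and N7 carry none. The reactant, `CCCc1cccc(-[n:2]2[n:6][n:7][c:3](C)[n:5]2)c1`, is a tetrazole: four nitrogens and one carbon, running N2, N6, N7, C3, N5 and back to N2. Walking round the ring, N5 stands between N2 and C3 on one side, and the pair N6 and N7 stands between them on the other.

Now what happens at those atoms. The ring is cut in two places: C3-N7 breaks and N2-N6 breaks. That frees the pair N6 and N7 from the rest of the ring, and it leaves as dinitrogen, `[N:6]#[N:7]`, with N6-N7 drawn as a triple bond. No new bond forms between separate atoms anywhere in this step. The three remaining ring atoms stay linked in the order N2, N5, C3, and they make up the open chain of the other product, `CCCc1cccc([N-:2][N+:5]#[C:3]C)c1`. In that chain C3-N5 is drawn as a triple bond, N5 carries a formal positive charge and N2 a formal negative charge.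

Where the groups end up: the aryl group stays on N2, which is now the negatively charged end of the chain. The methyl group stays on C3, at the other end. The benzene ring and its propyl chain are drawn the same on both sides of the arrow, still meta to each other's carbons as before.

This reaction's class has a card, which rests on 39 reactions of our own computing; each is, as drawn, a loss of dinitrogen from a 2,5-disubstituted tetrazole to a nitrile imine, and has a path that joins its two ends; all of them have an acceptor group, an alkyl group or a substituted alkyl group as their varied group; the card was counted without this reaction, of which the same holds. At ωB97M-V/def2-TZVP//B3LYP-D3(BJ)/def2-SVP in the gas phase, all energies are electronic; a barrier counts from the minimum at the reactant end of the path. The card's median barrier, 51.5 kcal/mol, serves as the estimate for this reaction; eight of ten of the card's barriers lie between 45.7 kcal/mol and 52.9 kcal/mol. With each member left out in turn, the median of the others misses its barrier by 2.3 kcal/mol on the mean and comes within two kcal/mol for 79% of them. Computed for this reaction itself, the barrier is 47.2 kcal/mol. This barrier lies inside the span in which eight of ten of the card's barriers lie. At 4.3 kcal/mol too high, the estimate's miss is larger than the card's mean error of 2.3 kcal/mol. At the saddle point, for C3-N7 the card's middle eight tenths run from 1.78 Å to 1.83 Å; the median of all, 1.81 Å, is the estimate; the calculated length, 1.78 Å, lies 0.03 Å from it; for N2-N6 the card's middle eight tenths run from 2.13 Å to 2.26 Å; the median of all, 2.16 Å, is the estimate; the calculated length, 2.19 Å, lies 0.03 Å from it. As judged by how far its bonds have changed, the saddle point is late.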